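`C[CH:6](C)[S:1][S@:2](c1cccc(Cl)c1)=[O:3]`

What has to be settled before any number is let in? The one position that varies is the group on S2, and nine groups are tried there: 3-chlorophenyl, 2-fluorophenyl, 2-chlorophenyl, 3,5-difluorophenyl, 2-methoxyphenyl, 3-(trifluoromethyl)phenyl, 3-methoxyphenyl, 4-(methoxycarbonyl)phenyl and (methoxycarbonyl)methyl. What stays fixed? In every member S2 carries O3 and S1, and S1 carries C6, a carbon with two methyl groups and the hydrogen H6.

The 3-chlorophenyl member, `CC(C)S[S@@](=O)c1cccc(Cl)c1`, can stand for the drawing, and its whole reaction reads `C[CH:6](C)[S:1][S@:2](c1cccc(Cl)c1)=[O:3]>>C[C:6](C)=[S:1].Clc1cccc([S:2][OH:3])c1`. Which bonds are at stake? H6 leaves C6 and ends on O3, so H6-O3 forms and H6-C6 breaks, and S1-S2 breaks as well. That is one bond formed and two broken, in all nine members. In this drawing C6-S1 rises to a double bond and S2-O3 drops to a single bond. The pieces that leave are `C[C:6](C)=[S:1]` and `[OH:3][S:2]c1cccc(Cl)c1`. Is there a ring of reacting atoms? In the 3-chlorophenyl member the calculation has H6, O3, S2, S1 and C6 in a ring of five atoms at the transition state. The 2-fluorophenyl, 2-chlorophenyl, 2-methoxyphenyl, 3-methoxyphenyl and (methoxycarbonyl)methyl members have a ring of that size too.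

Now, what differs, and where does it sit? Every varied atom stands outside the five named atoms, attached through S2. Eight members have a benzene ring bound to S2 through a ring carbon. Three of these carry their group ortho to S2, as in `COc1ccccc1[S@:2](=[O:3])[S:1][CH:6](C)C`: the 2-fluorophenyl, 2-chlorophenyl and 2-methoxyphenyl members. Four carry it meta to S2: the 3-chlorophenyl, 3-(trifluoromethyl)phenyl and 3-methoxyphenyl members, and the 3,5-difluorophenyl member with two such groups. The 4-(methoxycarbonyl)phenyl member has its ester group para to S2. The last member, `COC(=O)C[S@:2](=[O:3])[S:1][CH:6](C)C`, has no benzene ring, and a methylene carbon stands between S2 and the ester group. Does the place of the group on the ring count for the barrier? Does the member with the methylene carbon stand apart?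

Those questions need energies, and energies need a convention. Here the level is ωB97M-V/def2-TZVP//B3LYP-D3(BJ)/def2-SVP in the gas phase, energies are told in electronic energy and a barrier is measured from the reactant at its lowest located minimum, save where something else is named. Begin with a meta and an ortho halogen: the barrier in electronic energy above the reactant at its lowest located minimum at ωB97M-V/def2-TZVP//B3LYP-D3(BJ)/def2-SVP in the gas phase for the 3-chlorophenyl member, 29.9 kcal/mol, and that for the 2-fluorophenyl member, 29.4 kcal/mol, are about the same. For a second pair, an ortho chlorine against two meta fluorines, the barrier in electronic energy above the reactant at its lowest located minimum at ωB97M-V/def2-TZVP//B3LYP-D3(BJ)/def2-SVP in the gas phase for the 2-chlorophenyl member, 28.3 kcal/mol, is lower than that for the 3,5-difluorophenyl member, 29.7 kcal/mol. The ortho methoxy group and the meta trifluoromethyl group come next, where the barrier in electronic energy above the reactant at its lowest located minimum at ωB97M-V/def2-TZVP//B3LYP-D3(BJ)/def2-SVP in the gas phase for the 3-(trifluoromethyl)phenyl member, 29.8 kcal/mol, is higher than that for the 2-methoxyphenyl member, 28.6 kcal/mol. Then a meta methoxy group meets the para ester group: the barrier in electronic energy above the reactant at its lowest located minimum at ωB97M-V/def2-TZVP//B3LYP-D3(BJ)/def2-SVP in the gas phase for the 3-methoxyphenyl member, 30.5 kcal/mol, and that for the 4-(methoxycarbonyl)phenyl member, 29.6 kcal/mol, are about the same. What of the member with the methylene carbon? Its climb comes out as a barrier for the (methoxycarbonyl)methyl member of 29.2 kcal/mol in electronic energy above the reactant at its lowest located minimum at ωB97M-V/def2-TZVP//B3LYP-D3(BJ)/def2-SVP in the gas phase. The whole series covers a range of 2.2 kcal/mol between the lowest and the highest value of the barrier in electronic energy above the reactant at its lowest located minimum at ωB97M-V/def2-TZVP//B3LYP-D3(BJ)/def2-SVP in the gas phase in the series.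

A barrier describes one point of the path, so the sceptic asks next about its far end. What does the reaction energy look like, one quantity at a time? For the methylene case the calculation has a reaction energy for the (methoxycarbonyl)methyl member of 12.3 kcal/mol in electronic energy between the separate, relaxed molecules of the two sides at ωB97M-V/def2-TZVP//B3LYP-D3(BJ)/def2-SVP in the gas phase. The ortho side offers a reaction energy for the 2-chlorophenyl member of 14.9 kcal/mol in electronic energy between the separate, relaxed molecules of the two sides at ωB97M-V/def2-TZVP//B3LYP-D3(BJ)/def2-SVP in the gas phase. A second ortho case has a reaction energy for the 2-methoxyphenyl member of 16.0 kcal/mol in electronic energy between the separate, relaxed molecules of the two sides at ωB97M-V/def2-TZVP//B3LYP-D3(BJ)/def2-SVP in the gas phase. Among the meta groups stands a reaction energy for the 3-methoxyphenyl member of 17.3 kcal/mol in electronic energy between the separate, relaxed molecules of the two sides at ωB97M-V/def2-TZVP//B3LYP-D3(BJ)/def2-SVP in the gas phase. The para ester group comes with a reaction energy for the 4-(methoxycarbonyl)phenyl member of 15.7 kcal/mol in electronic energy between the separate, relaxed molecules of the two sides at ωB97M-V/def2-TZVP//B3LYP-D3(BJ)/def2-SVP in the gas phase.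

Then the crest itself: how far has each bond travelled there? Bond orders are Wiberg bond orders in the IAO basis, at B3LYP-D3(BJ)/def2-SVP. The transition state is central in all nine members. One figure can stand for a single member: the three forming and breaking bonds have made 53% of their change in bond order on average at the transition state of the 3-chlorophenyl member. Does that average hide a spread among the three bonds? H6-O3, H6-C6 and S1-S2 are about equally far along at the transition state of the 3-chlorophenyl member. Two ortho halogen cases answer in their turn: at the transition state of the 2-chlorophenyl member, H6-O3, H6-C6 and S1-S2 are about equally far along, and H6-O3, H6-C6 and S1-S2 are about equally far along at the transition state of the 2-fluorophenyl member. For the ortho methoxy group the calculation names one pair of bonds: at the transition state of the 2-methoxyphenyl member, H6-O3 and H6-C6 are about equally far along. The meta trifluoromethyl group has two such pairs: at the transition state of the 3-(trifluoromethyl)phenyl member, H6-O3 and H6-C6 are about equally far along, and S1-S2 and H6-C6 are about equally far along at the transition state of the 3-(trifluoromethyl)phenyl member. What about the methylene case? There the three forming and breaking bonds have made 52% of their change in bond order on average at the transition state of the (methoxycarbonyl)methyl member. Its pairs read as follows in the structure: H6-O3 and H6-C6 are about equally far along at the transition state of the (methoxycarbonyl)methyl member, and at the transition state of the (methoxycarbonyl)methyl member, H6-C6 and S1-S2 are about equally far along.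

Can the evenness of the change be put in one figure? The methylene case reaches a synchronicity of 0.97 at the transition state of the (methoxycarbonyl)methyl member. The meta chlorine case reaches a synchronicity of 0.99 at the transition state of the 3-chlorophenyl member. What remains is to look at the atoms themselves, at the distances in the optimised saddle points. The ortho methoxy structure has 1.24 Å for H6-O3 and 1.36 Å for H6-C6 and 2.62 Å for S1-S2 at the transition state of the 2-methoxyphenyl member. The para ester structure has 1.25 Å for H6-O3 and 1.34 Å for H6-C6 and 2.63 Å for S1-S2 at the transition state of the 4-(methoxycarbonyl)phenyl member.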